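`[H]/[N:4]=[C:7](O)\[C:2](C)=[N:6]\N`

Four atoms carry every change of this step: N4, C7, C2 and N6, which form a ring of four reacting atoms at the saddle point. In the reactant `[H]/[N:4]=[C:7](O)\[C:2](C)=[N:6]\N` they stand as an open chain. N4 is an imine nitrogen that bears a hydrogen and is doubly bonded to C7. C7 carries the hydroxyl group and is singly bonded to C2. C2 carries the methyl group and is doubly bonded to N6, and N6 holds an amino group.

What must happen to reach `C[c:2]1[n:6](N)[nH:4][c:7]1O`? The two ends of the chain meet, and N6-N4 forms. The product is a four-membered ring in which N4 keeps its hydrogen and N6 keeps its amino group.

Where do the geometries come from? The saddle point and the minima on both sides of it were optimised at B3LYP-D3(BJ)/def2-SVP, in the gas phase. The other two levels are single points on those structures.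

How high is the climb from the open chain to the closing ring, and how does the number move when the level changes? A convention is needed to begin with: energies are given in electronic energy at B3LYP-D3(BJ)/def2-SVP in the gas phase, unless something else is named, and a barrier is counted from the minimum at the reactant end of the path.

What does leaving out the D3(BJ) term do? The calculation gives a plain result here: going from B3LYP-D3(BJ)/def2-SVP to B3LYP/def2-SVP//B3LYP-D3(BJ)/def2-SVP, in electronic energy in the gas phase, moves the barrier, counted from the minimum at the reactant end of the path, by 0.2 kcal/mol, which counts as about the same.

What does the third level do to the same climb? According to the calculation, going from B3LYP-D3(BJ)/def2-SVP to M06-2X/def2-TZVP//B3LYP-D3(BJ)/def2-SVP, in electronic energy in the gas phase, raises the barrier, counted from the minimum at the reactant end of the path, by 3.0 kcal/mol.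

Which barriers stand behind these shifts? In the same order of levels, with the saddle point and the minima on both sides kept as optimised at B3LYP-D3(BJ)/def2-SVP, the barrier in electronic energy above the minimum at the reactant end of the path in the gas phase comes to 69.0 kcal/mol at B3LYP-D3(BJ)/def2-SVP, 68.8 kcal/mol at B3LYP/def2-SVP and 72.0 kcal/mol at M06-2X/def2-TZVP.

Where does the closed ring lie relative to the open chain? At the geometry's own level the calculation gives a reaction energy of 61.6 kcal/mol in electronic energy between the minima at the two ends of the path at B3LYP-D3(BJ)/def2-SVP in the gas phase. The next level gives a reaction energy of 61.1 kcal/mol in electronic energy between the minima at the two ends of the path at B3LYP/def2-SVP//B3LYP-D3(BJ)/def2-SVP in the gas phase. The third level gives a reaction energy of 58.6 kcal/mol in electronic energy between the minima at the two ends of the path at M06-2X/def2-TZVP//B3LYP-D3(BJ)/def2-SVP in the gas phase.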